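How do I read these two reactions off their drawings, atom by atom, and what does a calculation find for each?

`C[C:12](C)=[C:11](N)[C:1](=[O:5])[OH:8]` is where the first reaction starts, and `C[N:7]1[C@H](C#N)[CH2:9]1` is where the second reaction starts.

Take the open chain of the first reaction. C12 carries two methyl groups and is joined to C11 by a double bond. C11 bears an amino group and the carbon of a carboxylic acid group, C1. C1 has a double bond to O5 and a single bond to O8, and O8 is the oxygen of the hydroxyl group, with its hydrogen on it. There is no ring in this molecule and no formal charge. The whole change is `C[C:12](C)=[C:11](N)[C:1](=[O:5])[OH:8]>>C[C:12](C)([OH:8])[C:11](N)=[C:1]=[O:5]`. The hydroxyl group leaves C1 and arrives at C12 with its hydrogen still attached: C1-O8 breaks and C12-O8 forms. The double bonds move along: C11-C12 drops to a single bond and C1-C11 rises to a double bond. At the end C12 is a carbon with four single bonds, to two methyl groups, to O8 and to C11, and an alcohol stands where an alkene end stood. C1 now has a double bond to C11 on one side and a double bond to O5 on the other, which is a ketene group, and the acid group is gone. O8, C1, C11 and C12 form a ring of four at the transition state, and O5 stands outside that ring. The amino group and both methyl groups keep all their bonds.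

The molecule of the second reaction is a ring of three atoms, an aziridine. Its nitrogen, N7, bears a methyl group. One ring carbon is a stereocentre with a cyano group and one hydrogen; the other ring carbon, C9, is a methylene group, and H9 is one of its two hydrogens. The whole change is `C[N:7]1[C@H](C#N)[CH2:9]1>>C[NH+:7]1[C@H](C#N)[CH-:9]1`. H9 goes from C9 to the neighbouring N7: C9-H9 breaks and N7-H9 forms. Every other bond is drawn the same on both sides, the three ring bonds and the triple bond of the cyano group included. What is new at the end is a pair of formal charges. N7 has four bonds and a positive charge, C9 keeps one hydrogen and has a negative charge, and the two charged atoms are bonded to each other.

Count the bonds to hydrogen in each starting structure too. The acid has six in its two methyl groups, two in the amino group and one in the hydroxyl group, nine altogether. The aziridine has three in the methyl group, one on the carbon with the cyano group and two on C9, six altogether.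

The two reactions are alike in several things that the drawings show. In each, one bond forms and one bond breaks, a group passes from one atom to another inside the same molecule, and every atom of the start is there at the end. Each molecule contains nitrogen. They differ in much else. What travels is a hydroxyl group in the first reaction and a single hydrogen atom in the second reaction. The hydroxyl group passes between two carbons that have a third carbon between them, whereas the hydrogen passes between two atoms that are bonded to each other. The first reaction redraws its double bonds and ends free of formal charges; the second reaction leaves all multiple bonds alone and ends with two formal charges. The first molecule is an open chain and the second a ring.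

Reading both drawings once again, in the second reaction a hydrogen is among the atoms whose bonds form or break, in the first reaction none is; both start from one molecule and end as one.

The level is ωB97M-V/def2-TZVP on geometries from B3LYP-D3(BJ)/def2-SVP in the gas phase throughout; each barrier is counted from the minimum at the reactant end of the path. Zero-point and thermal terms come from a frequency calculation at B3LYP-D3(BJ)/def2-SVP, at 298.15 K. From electronic energy to free energy, the first reaction's barrier in kcal/mol reads 68.7 (electronic energy), 66.4 (zero-point energy added), 66.3 (enthalpy), 66.7 (free energy, harmonic, 1 atm), 66.6 (free energy, low modes after Grimme, 1 M). The second reaction's barrier in kcal/mol: electronic energy 69.1; with zero-point energy 65.8; enthalpy 65.9; free energy (harmonic, 1 atm) 65.6; free energy (low modes after Grimme, 1 M) 65.6. A move of the standard state from 1 atm to 1 M changes neither free-energy barrier: one species goes in and one saddle point comes out in each reaction. What is left of the last step once the standard state is set aside, -0.1 in the first reaction and 0.0 kcal/mol in the second, is the low modes' treatment after Grimme.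

In the calculation on the acid, -2.3 kcal/mol is the first reaction's zero-point step; the 2,894 reactions from one molecule with no hydrogen among the atoms whose bonds form or break, whose changing bonds close a ring of four, have a median of -1.9, with the first tenth at -3.3 and the last at -0.8 kcal/mol: it lies between the two tenths. For the aziridine, -3.3 kcal/mol is the second reaction's zero-point step; the 624 reactions from one molecule, where a hydrogen goes from carbon to nitrogen, have a median of -3.9, with the first tenth at -4.9 and the last at -3.1 kcal/mol: it lies between the two tenths. Side by side, zero-point energy shifts the second reaction's barrier by -3.3 and the first reaction's by -2.3 kcal/mol; 1.0 kcal/mol lies between the two steps, and the lower one is the second reaction's. Keep the counts of bonds to hydrogen from the drawings at hand: above 2,500 cm-1 the first reaction has nine modes in the reactant and nine at the saddle point, the second six and five; in both the first count equals the number of bonds to hydrogen atoms. Taking the hydroxyl shift and the hydrogen shift in turn, the modes above 2,500 cm-1 move the first reaction's barrier by 0.0 and the second's by -4.5 kcal/mol: the second reaction's part is the lower by 4.5 kcal/mol; all other modes together move the first's by -2.3 and the second's by +1.2 kcal/mol. With the hydroxyl shift on one side and the hydrogen shift on the other, as in 79 of 100 pairs of this kind, the reaction with a hydrogen among the atoms whose bonds form or break has the lower zero-point step. The modes above 2,500 cm-1 are the stretches of the bonds to hydrogen; in the second reaction the hydrogen whose bond breaks has no such stretch at the saddle point, and that stretch's zero-point energy comes off the barrier. Back to the acid and the aziridine side by side: in electronic energy and in free energy (low modes after Grimme, 1 M) alike the two barriers lie within 1.0 kcal/mol of each other.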